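Look at this drawing with me: `C/[N+:1]([CH2-:2])=[CH:4]/[C:7](C)=O.C1CC1[CH:6]=[CH2:3]>>C[N:1]1[CH2:2][CH2:3][C@@H:6](C2CC2)[C@@H:4]1[C:7](C)=O`. The forecaster reasoned that the carbons on either side of N1 were unalike. Before you follow that thought, read the atoms off the structures yourself.

As drawn, from left to right, this step is a 1,3-dipolar cycloaddition of an azomethine ylide to an alkene. Partner A is `[CH2-:2]/[N+:1](C)=[CH:4]\[C:7](C)=O`, which bears N1, C2, C4 and C7, and partner B is `[CH2:3]=[CH:6]C1CC1`, which bears C3 and C6. N1 carries a methyl group on both sides of the arrow. C2 is a bare methylene end, and C4 carries the acetyl group, whose carbonyl carbon is C7. On the alkene, C3 is the bare methylene end and C6 carries the cyclopropyl group. Which bonds must form? Two of them, C2-C3 and C4-C6. Count the atoms of the product and you reach a five-membered ring holding one nitrogen.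

What would the forecaster make of those ends? The forecaster reasoned that C2 would carry the larger share of the negative charge. It thought the acetyl group would pull electron density into the carbonyl. That should leave C4 less nucleophilic and more hindered. The cyclopropyl group on C6 was thought to be a mild donor that would also stand in the way. So which pair should run ahead? The forecaster judged that nucleophilic, unhindered C2 would reach for unhindered C3. It expected C2-C3 to be clearly the shorter forming bond at the transition state. C4-C6 should lag behind as the noticeably longer one.

And how high should the climb be? The forecaster reasoned that conjugation with the acetyl group would stabilise the ylide. It argued that the alkene would lack any activating acceptor. The forecaster inferred a figure for the barrier above the complex from those two points. The forecaster concluded that such a barrier and a substantially exothermic ring closure would place the transition state central.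

Now you can open the calculation. The level is ωB97M-V/def2-TZVP//B3LYP-D3(BJ)/def2-SVP in the gas phase, the energies are given in free energy (low modes after Grimme, 1 atm) and a barrier is counted from the complex of the two partners, unless something else is named. Where do the orbitals of the partners stand? Partner A has the HOMO of partner A at -5.2 eV at B3LYP-D3(BJ)/def2-SVP and the LUMO of partner A at -1.3 eV at B3LYP-D3(BJ)/def2-SVP. Partner B has the HOMO of partner B at -6.6 eV at B3LYP-D3(BJ)/def2-SVP and the LUMO of partner B at 0.4 eV at B3LYP-D3(BJ)/def2-SVP. Across the two partners, the gap from the HOMO of partner A to the LUMO of partner B at B3LYP-D3(BJ)/def2-SVP, 5.6 eV, is larger than the gap from the HOMO of partner B to the LUMO of partner A at B3LYP-D3(BJ)/def2-SVP, 5.3 eV.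

How high is the climb from the complex? With the saddle point and the minima on both sides kept as optimised at B3LYP-D3(BJ)/def2-SVP, the barrier in free energy (low modes after Grimme, 1 atm) above the complex of the two partners in the gas phase comes to 10.8 kcal/mol at B3LYP-D3(BJ)/def2-SVP, 12.7 kcal/mol at M06-2X/6-311+G(d,p), 8.9 kcal/mol at PBE0-D3(BJ)/def2-SVP, 13.5 kcal/mol at ωB97X-D/6-311+G(d,p) and 13.5 kcal/mol at ωB97M-V/def2-TZVP. The blind forecast of 23.0 kcal/mol for the barrier in free energy (low modes after Grimme, 1 atm) above the complex of the two partners at ωB97M-V/def2-TZVP//B3LYP-D3(BJ)/def2-SVP in the gas phase proved 9.5 kcal/mol too high. The path ends with a -43.2 kcal/mol reaction energy at ωB97M-V/def2-TZVP//B3LYP-D3(BJ)/def2-SVP in the gas phase, in free energy (low modes after Grimme, 1 atm), between the minima at the two ends of the path.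

What does the saddle point cost each partner? The electronic distortion energy of partner B at B3LYP-D3(BJ)/def2-SVP in the gas phase, 7.6 kcal/mol, is smaller than that of partner A, 11.2 kcal/mol. The two then meet with an electronic interaction energy of -17.2 kcal/mol between the two distorted partners at the transition state at B3LYP-D3(BJ)/def2-SVP in the gas phase.

Now the forming bonds, beginning with C2-C3. The optimised structure has C2-C3 measuring 2.17 Å at the transition state. The forecast of 2.12 Å for C2-C3 proved 0.05 Å too short, which counts as a hit. Further on stands C2-C3 measuring 1.53 Å at the product end of the path.

And C4-C6? The same structure has C4-C6 measuring 2.57 Å at the transition state. The forecast of 2.40 Å for C4-C6 proved 0.17 Å too short. Further on stands C4-C6 measuring 1.56 Å at the product end of the path.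

Now to the look of the saddle point. By bond order is meant the Wiberg bond order in the IAO basis, by charge the IAO charge, at B3LYP-D3(BJ)/def2-SVP. The path runs in one stage. How much bond is there at the top? Here you find a bond order of 0.40 for C2-C3 at the transition state and a bond order of 0.22 for C4-C6. The alkene bond stands at a bond order of 1.55 for C6-C3. As for the charge, partner A has given up 0.03 e of charge at the transition state, and partner B has taken up 0.03 e of charge at the transition state. C2-C3 has covered 38% of the way to its product bond order at the transition state, and C4-C6 has covered 21% of the way to its product bond order. On average the two forming bonds stand at 30% of their change in bond order. The blind forecast that the transition state would be central does not hold: the transition state is early.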